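How high is the barrier of the step `COC/[CH:8]=[N+:4]1/CCC(=O)[N-:3]1.N#CC[N:2]=[CH2:1]>>COC[C@@H:8]1[N:4]2CCC(=O)[N:3]2[CH2:1][N:2]1CC#N` at each level of theory on offer, and how far does each value stand from the value at the level of the geometry?

Two bonds have to be made, C8-N2 and N3-C1. As drawn, no bond breaks altogether; C8-N4 drops to a single bond, and N2-C1 drops to a single bond. C8 carries the methoxymethyl group and is bonded to N4, which bears the formal positive charge. N3 bears the formal negative charge and is bonded to the carbonyl carbon. In the partner, C1 is the methylene end of the double bond to N2, and N2 carries the cyanomethyl group. The product `COC[C@H]1N(CC#N)CN2C(=O)CCN12` holds a new ring of five atoms.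

As drawn, from left to right, this step is a 1,3-dipolar cycloaddition of an azomethine imine to an imine.

The saddle point of this step has the exo shape. It and the minima on both sides were optimised at B3LYP-D3(BJ)/def2-SVP in gas phase, and every other level in this answer is a single point on those structures. Three questions are open. What barrier does each level give? What reaction energy does each level give? How far does each barrier stand from the value at the level of the geometry?

For this answer, energies are given in electronic energy at B3LYP-D3(BJ)/def2-SVP in the gas phase and a barrier is counted from the separated molecules, unless something else is named. The starting value is a barrier that comes to 8.5 kcal/mol above the separated molecules, in electronic energy at B3LYP-D3(BJ)/def2-SVP in the gas phase.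

Taking the levels one functional after another, the calculation yields a barrier that comes to 19.7 kcal/mol above the separated molecules, in electronic energy at B3LYP/6-31G(d)//B3LYP-D3(BJ)/def2-SVP in the gas phase. The next single point brings a barrier that comes to 8.7 kcal/mol above the separated molecules, in electronic energy at B3LYP-D3(BJ)/6-31G(d)//B3LYP-D3(BJ)/def2-SVP in the gas phase. Then comes a barrier that comes to 9.0 kcal/mol above the separated molecules, in electronic energy at M06-2X/6-31G(d)//B3LYP-D3(BJ)/def2-SVP in the gas phase. The last functional appears with two basis sets, and one of them brings a barrier that comes to 9.4 kcal/mol above the separated molecules, in electronic energy at ωB97X-D/def2-SVP//B3LYP-D3(BJ)/def2-SVP in the gas phase. The other brings a barrier that comes to 12.5 kcal/mol above the separated molecules, in electronic energy at ωB97X-D/6-311+G(d,p)//B3LYP-D3(BJ)/def2-SVP in the gas phase.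

Now the reaction energies, from the level of the geometry onward. That level has a reaction energy of -36.3 kcal/mol between the separate, relaxed molecules of the two sides, in electronic energy at B3LYP-D3(BJ)/def2-SVP in the gas phase. The single points, in the same sequence, begin with a reaction energy of -24.4 kcal/mol between the separate, relaxed molecules of the two sides, in electronic energy at B3LYP/6-31G(d)//B3LYP-D3(BJ)/def2-SVP in the gas phase. Next stands a reaction energy of -34.3 kcal/mol between the separate, relaxed molecules of the two sides, in electronic energy at B3LYP-D3(BJ)/6-31G(d)//B3LYP-D3(BJ)/def2-SVP in the gas phase. After it the calculation has a reaction energy of -41.9 kcal/mol between the separate, relaxed molecules of the two sides, in electronic energy at M06-2X/6-31G(d)//B3LYP-D3(BJ)/def2-SVP in the gas phase. The sequence closes with a reaction energy of -44.9 kcal/mol between the separate, relaxed molecules of the two sides, in electronic energy at ωB97X-D/def2-SVP//B3LYP-D3(BJ)/def2-SVP in the gas phase, and with a reaction energy of -38.0 kcal/mol between the separate, relaxed molecules of the two sides, in electronic energy at ωB97X-D/6-311+G(d,p)//B3LYP-D3(BJ)/def2-SVP in the gas phase.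

That leaves the third question, taken level by level in the same sequence. Set against B3LYP-D3(BJ)/def2-SVP, B3LYP/6-31G(d)//B3LYP-D3(BJ)/def2-SVP raises the barrier, counted from the separated molecules, by 11.2 kcal/mol; both barriers are in electronic energy in the gas phase. Set against B3LYP-D3(BJ)/def2-SVP, B3LYP-D3(BJ)/6-31G(d)//B3LYP-D3(BJ)/def2-SVP moves the barrier, counted from the separated molecules, by 0.2 kcal/mol: the two values count as about the same; both barriers are in electronic energy in the gas phase. Set against B3LYP-D3(BJ)/def2-SVP, M06-2X/6-31G(d)//B3LYP-D3(BJ)/def2-SVP moves the barrier, counted from the separated molecules, by 0.5 kcal/mol: the two values count as about the same; both barriers are in electronic energy in the gas phase. Set against B3LYP-D3(BJ)/def2-SVP, ωB97X-D/def2-SVP//B3LYP-D3(BJ)/def2-SVP moves the barrier, counted from the separated molecules, by 0.9 kcal/mol: the two values count as about the same; both barriers are in electronic energy in the gas phase. Set against B3LYP-D3(BJ)/def2-SVP, ωB97X-D/6-311+G(d,p)//B3LYP-D3(BJ)/def2-SVP raises the barrier, counted from the separated molecules, by 4.0 kcal/mol; both barriers are in electronic energy in the gas phase.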